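What did the forecaster have? The structures, the bonds that change, the level, the medium. Every number of the calculation stayed hidden from it. I start from the same drawing: `C=C[C:8](C(=O)OC)=[N+:4]=[N-:5].N#CC[C:1]#[CH:9]>>C=C[C@@:8]1(C(=O)OC)[N:4]=[N:5][CH:9]=[C:1]1CC#N`. As drawn, from left to right, this step is a 1,3-dipolar cycloaddition of a diazo compound to an alkyne. Partner A is `C=C[C:8](=[N+:4]=[N-:5])C(=O)OC`, which bears N4, N5 and C8, and partner B is `[CH:9]#[C:1]CC#N`, which bears C1 and C9.

I read the atoms one by one. C8 carries the vinyl group and the ester group. N4 and N5 are the two diazo nitrogens, with N5 at the end of the chain. C1 carries the cyanomethyl group. C9 is the terminal alkyne carbon and holds a hydrogen. Two bonds form: C8-C1 and N5-C9. That closes a five-membered ring of C8, N4, N5, C9 and C1. C8 ends as a ring carbon with both of its groups still on it.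

The drawing leaves three things open: how high the barrier stands, how long the new bonds are at the saddle point, and where along the path that saddle point sits. Those are the questions the forecaster had to face from the structures alone. I retrace its reasoning now.

The forecaster reasoned that the ester group and the vinyl group would draw charge away from C8. It reasoned that partner A would then be less reactive than a plain diazo compound. The cost of bringing two molecules together was thought to add to the barrier. The forecaster judged that the cyanomethyl group would give the alkyne little electronic pull. It expected that group on C1 to get in the way of C8. C8-C1 should stay long at the saddle point, and N5-C9 should be shorter. The forecaster argued that weak carbon-nitrogen pi bonds and a stabilised product would keep the saddle point from being late. It expected enough bond formation on each new bond for a central transition state.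

I turn to the calculation. Height first; I settle that before any geometry. Unless something else is named, barriers are counted from the separated molecules and given in free energy (harmonic, 1 atm), in the gas phase, at ωB97M-V/def2-TZVP//B3LYP-D3(BJ)/def2-SVP. To begin with, the calculation gives a 13.8 kcal/mol barrier at B3LYP-D3(BJ)/def2-SVP in the gas phase, in electronic energy, above the separated molecules. The figure to judge is a 33.0 kcal/mol barrier at ωB97M-V/def2-TZVP//B3LYP-D3(BJ)/def2-SVP in the gas phase, in free energy (harmonic, 1 atm), above the separated molecules. The blind forecast of 26.0 kcal/mol for the barrier in free energy (harmonic, 1 atm) above the separated molecules at ωB97M-V/def2-TZVP//B3LYP-D3(BJ)/def2-SVP in the gas phase turned out 7.0 kcal/mol too low. Across the whole step stands a -26.8 kcal/mol reaction energy at ωB97M-V/def2-TZVP//B3LYP-D3(BJ)/def2-SVP in the gas phase, in free energy (harmonic, 1 atm), between the separate, relaxed molecules of the two sides.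

Next, the shape of the path. The path has a single stage, and the saddle point has a single imaginary frequency of 463i cm-1.

What does each partner pay at that point? The electronic distortion energy of partner A at B3LYP-D3(BJ)/def2-SVP in the gas phase, 22.1 kcal/mol, is larger than that of partner B, 12.2 kcal/mol. Their contact contributes an electronic interaction energy of -20.4 kcal/mol between the two distorted partners at the transition state at B3LYP-D3(BJ)/def2-SVP in the gas phase.

Now the orbitals, both pairings. Partner A has the HOMO of partner A at -6.1 eV at B3LYP-D3(BJ)/def2-SVP and the LUMO of partner A at -2.1 eV at B3LYP-D3(BJ)/def2-SVP. Partner B has the HOMO of partner B at -8.1 eV at B3LYP-D3(BJ)/def2-SVP and the LUMO of partner B at 0.1 eV at B3LYP-D3(BJ)/def2-SVP. The gap from the HOMO of partner A to the LUMO of partner B at B3LYP-D3(BJ)/def2-SVP, 6.2 eV, and the gap from the HOMO of partner B to the LUMO of partner A at B3LYP-D3(BJ)/def2-SVP, 6.0 eV, are about the same.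

I commit to the lengths next, one new bond at a time. On the carbon side, the optimised structure has C8-C1 at 2.30 Å at the transition state. The forecast of 2.45 Å for C8-C1 turned out 0.15 Å too long, which counts as a hit. On the nitrogen side stands N5-C9 at 2.12 Å. The forecast of 2.25 Å for N5-C9 turned out 0.13 Å too long, which counts as a hit. For scale, I look at the finished ring, with C8-C1 at 1.51 Å at the product end of the path and N5-C9 at 1.42 Å.

One question remains: where the saddle point sits. By bond order is meant the Wiberg bond order in the IAO basis, by charge the IAO charge, at B3LYP-D3(BJ)/def2-SVP. The two new contacts carry a bond order of 0.27 for C8-C1 at the transition state and a bond order of 0.35 for N5-C9. C8-C1 has covered 27% of the way to its product bond order, and N5-C9 has covered 32% of the way to its product bond order. The two forming bonds have made 30% of their change in bond order on average. The blind forecast that the transition state would be central does not hold: the saddle point is early.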